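Question: at what point of its path does the saddle point of the step `CCC(=O)[N-:4][N+:7](C)=[CH2:3].[CH:9]#[CH:6]>>CCC(=O)[N:4]1[N:7](C)[CH2:3][CH:9]=[CH:6]1` lie, and where does that point stand among the steps of its class?

The groups at the reacting atoms can be read off the structures as drawn. The open-chain reactant has three atoms in a row, C3, N7 and N4. C3 is a methylene end: it bears two hydrogens and is joined to N7 by a double bond. N7, the atom in the middle, bears a methyl group and a formal positive charge. N4 bears a formal negative charge and a carbonyl group, and the carbon of that carbonyl group carries an ethyl group. One end of the chain therefore has only hydrogens on it, and the other end has the carbonyl group. The second reactant is ethyne: C9 and C6 are joined by a triple bond, each bears one hydrogen, and neither carries any other group.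

As drawn, from left to right, this step is a 1,3-dipolar cycloaddition of an azomethine imine to an alkyne.

Two bonds form in this step. C3-C9 is a new bond between the methylene end and one carbon of ethyne. N4-C6 is a new bond between the nitrogen that bears the carbonyl group and the other carbon of ethyne. No bond breaks as drawn. C3-N7 drops to a single bond, and C9-C6 drops to a double bond. The link between the two nitrogens stays a single bond in the drawing.

The product `CCC(=O)[N:4]1[N:7](C)[CH2:3][CH:9]=[CH:6]1` is a five-membered ring made of N4, N7, C3, C9 and C6. Both formal charges are gone from it. The carbonyl group with its ethyl group stays on N4, and the methyl group stays on N7. C3 is now a methylene group in the ring, joined to N7 and to C9. C9 and C6 each keep their one hydrogen and share the double bond of the ring, and C6 is joined to N4. The calculation follows the path from the saddle point down to both ends. The question now is what share of the two new bonds exists at the saddle point.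

At B3LYP-D3(BJ)/def2-SVP in the gas phase: electronic energies, counted from the complex of the two partners; a bond's progress is the share made of its change in Wiberg bond order between the path's two ends. This step's barrier is 10.8 kcal/mol and its reaction energy -59.9 kcal/mol. The saddle point in numbers: C3-C9 2.28 Å (bond order 0.29) and N4-C6 2.30 Å (bond order 0.25). There the two forming bonds have come 24% of their way on the mean; in its class, 57 steps computed alike, the median is 24% and eight of ten lie between 23% and 26%: this step lies at that median. Of these steps the half with a reaction energy of -58.7 kcal/mol or under has its saddle points at a median of 24%, the other half at 25%: in this class the two halves do not part clearly; this step is of the more downhill half. Over 87 classes computed alike the classes' saddle points lie at a median of 27% in the most downhill third of the classes, by their median reaction energies (-107.9 kcal/mol to -31.5 kcal/mol), of 39% in the middle third and of 51% in the third at the uphill end (-9.5 kcal/mol to +39.7 kcal/mol); this step's class, at -58.7 kcal/mol, stands in the first third; for related steps textbooks know this direction, the more downhill the earlier the saddle point, as the Hammond postulate.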